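`CO[C:2](=[CH2:6])[O:9][CH2:3][C:7](C1CC1)=[CH2:5]`

Notes to self on the bookkeeping of bonds. C6-C5 forms and O9-C3 breaks; those are the only two bonds made or lost outright. Around them the double bonds relocate. C2-O9 rises to a double bond, and C3-C7 rises to a double bond. C6-C2 drops to a single bond, and C7-C5 drops to a single bond.

The starting material is `CO[C:2](=[CH2:6])[O:9][CH2:3][C:7](C1CC1)=[CH2:5]`. C2 carries a methoxy group, the methylene end C6 and the oxygen O9. O9 is joined to the methylene C3, which hangs on C7. C7 carries a cyclopropyl group and the other methylene end, C5. The product is `CO[C:2]([CH2:6][CH2:5][C:7](C1CC1)=[CH2:3])=[O:9]`: a methyl ester whose carbonyl oxygen is O9, with the chain C2, C6, C5, C7 and a new terminal methylene at C3. The cyclopropyl group stays on C7 and the methoxy group stays on C2; neither takes part in the list of changing bonds.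

At the saddle point the reacting atoms form a ring of six atoms, and its shape is a boat. Saddle point and minima on both sides were optimised at B3LYP-D3(BJ)/def2-SVP in the gas phase. Every other level here is a single point on those structures.

Convention, said once: unless something else is named, an energy here is an electronic energy at B3LYP-D3(BJ)/def2-SVP in the gas phase, and a barrier is counted from the reactant at its lowest located minimum.

What is open? How high is the barrier at the geometry's own level? How many kcal/mol does the number differ once another level is put on the same structures, and in which direction? I take the levels by name, one after another.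

Shifts come ahead of the barriers. For the hybrid with the same basis set, set against B3LYP-D3(BJ)/def2-SVP, PBE0-D3(BJ)/def2-SVP//B3LYP-D3(BJ)/def2-SVP raises the barrier, counted from the reactant at its lowest located minimum, by 3.5 kcal/mol, both in electronic energy in the gas phase. Next in line, set against B3LYP-D3(BJ)/def2-SVP, ωB97X-D/def2-SVP//B3LYP-D3(BJ)/def2-SVP raises the barrier, counted from the reactant at its lowest located minimum, by 6.6 kcal/mol, both in electronic energy in the gas phase. With the Pople-type basis, set against B3LYP-D3(BJ)/def2-SVP, M06-2X/6-311+G(d,p)//B3LYP-D3(BJ)/def2-SVP raises the barrier, counted from the reactant at its lowest located minimum, by 6.1 kcal/mol, both in electronic energy in the gas phase. For the remaining level, set against B3LYP-D3(BJ)/def2-SVP, ωB97M-V/def2-TZVP//B3LYP-D3(BJ)/def2-SVP raises the barrier, counted from the reactant at its lowest located minimum, by 5.8 kcal/mol, both in electronic energy in the gas phase.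

Now the barriers themselves, same order. The reference point is a barrier of 22.2 kcal/mol in electronic energy above the reactant at its lowest located minimum at B3LYP-D3(BJ)/def2-SVP in the gas phase. The calculation then gives a barrier of 25.7 kcal/mol in electronic energy above the reactant at its lowest located minimum at PBE0-D3(BJ)/def2-SVP//B3LYP-D3(BJ)/def2-SVP in the gas phase. After that comes a barrier of 28.8 kcal/mol in electronic energy above the reactant at its lowest located minimum at ωB97X-D/def2-SVP//B3LYP-D3(BJ)/def2-SVP in the gas phase. The fourth entry is a barrier of 28.3 kcal/mol in electronic energy above the reactant at its lowest located minimum at M06-2X/6-311+G(d,p)//B3LYP-D3(BJ)/def2-SVP in the gas phase. Closing the set is a barrier of 28.0 kcal/mol in electronic energy above the reactant at its lowest located minimum at ωB97M-V/def2-TZVP//B3LYP-D3(BJ)/def2-SVP in the gas phase.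

And the energy of the whole step, ketene acetal side to ester side? The computed value at the geometry's own level is a reaction energy of -36.1 kcal/mol in electronic energy between the separate, relaxed molecules of the two sides at B3LYP-D3(BJ)/def2-SVP in the gas phase. The single points yield a reaction energy of -37.1 kcal/mol in electronic energy between the separate, relaxed molecules of the two sides at PBE0-D3(BJ)/def2-SVP//B3LYP-D3(BJ)/def2-SVP in the gas phase. Then there is a reaction energy of -37.9 kcal/mol in electronic energy between the separate, relaxed molecules of the two sides at ωB97X-D/def2-SVP//B3LYP-D3(BJ)/def2-SVP in the gas phase. Next stands a reaction energy of -35.4 kcal/mol in electronic energy between the separate, relaxed molecules of the two sides at M06-2X/6-311+G(d,p)//B3LYP-D3(BJ)/def2-SVP in the gas phase. To finish, I note a reaction energy of -36.2 kcal/mol in electronic energy between the separate, relaxed molecules of the two sides at ωB97M-V/def2-TZVP//B3LYP-D3(BJ)/def2-SVP in the gas phase.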